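Two bonds have to be made in `Clc1cccc(/[CH:5]=[S+:3]/[O-:2])c1.C[C:9]#[C:8]CC#N>>C[C:9]1=[C:8](CC#N)[C@@H:5](c2cccc(Cl)c2)[S:3][O:2]1`: C5-C8 and O2-C9. Nothing has to be broken outright: C5-S3 drops to a single bond, C8-C9 goes from a triple bond to a double bond, and each of these pairs of atoms stays joined. S3 stands between C5 and O2 on both sides of the arrow, and O2-S3 is drawn as a single bond on both sides.

The case rests on what the two partners bring. The sulfur compound `[O-:2]/[S+:3]=[CH:5]/c1cccc(Cl)c1` offers a chain of three atoms, C5, S3 and O2. C5 bears a hydrogen and a meta-chlorophenyl group and is doubly bonded to S3; S3 carries a formal positive charge, and O2 a formal negative charge. The alkyne `C[C:9]#[C:8]CC#N` offers the triple bond C8-C9: C9 carries a methyl group, and C8 carries a methylene group that ends in a cyano group.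

The ends of the chain, C5 and O2, are the atoms that take up the alkyne carbons, with C5 joined to C8 and O2 joined to C9. The methylene-bearing carbon therefore ends up beside the aryl-bearing carbon, and the methyl-bearing carbon ends up on oxygen. In the product `C[C:9]1=[C:8](CC#N)[C@@H:5](c2cccc(Cl)c2)[S:3][O:2]1` a five-membered ring runs from O2 through S3, C5, C8 and C9 back to O2. The formal charges on S3 and O2 are gone as drawn, and C5 is now a stereocentre, with a hydrogen, the aryl group, S3 and C8 as its four different substituents. The cyano group and the chlorine keep their bonds as drawn. At the saddle point of this step the reacting atoms form a ring of five atoms.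

Energies are electronic, at B3LYP-D3(BJ)/def2-SVP; the barrier is counted from the complex of the two partners; each number in a solvent rests on single points at the gas-phase geometries and is set against the gas phase; 0.5 kcal/mol or less counts as about the same. For this saddle point the calculation finds a barrier of 17.6 kcal/mol in the gas phase. The conductor-like model raises the barrier by 1.6 kcal/mol in acetonitrile and raises it by 0.9 kcal/mol in toluene. SMD raises the barrier by 1.2 kcal/mol in acetonitrile and raises it by 0.5 kcal/mol in toluene: the second counts as about the same as in the gas phase. Which of the two continuum models is used, the conductor-like one or SMD, moves the barrier by no more than 0.5 kcal/mol for either solvent. The charges are IAO charges. The labelled atoms are the sulfur S3, its oxygen O2, the aryl-bearing carbon C5 and the alkyne carbons C8 and C9; at them C5-C8 and O2-C9 form, C5-S3 drops to a single bond, and C8-C9 goes from a triple bond to a double bond. The labelled atoms bear 0.25 e less charge, whatever its sign, at the transition state than at the reactant end of the path. Of every 100 steps computed alike whose labelled atoms bear over 0.10 e less charge, signs aside, at the transition state, acetonitrile in the conductor-like model lowers the barrier in 31, leaves it about the same in 36 and raises it in 33: this step is one of the 33 with the higher barrier; in SMD acetonitrile raises this step's barrier.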